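Question: for the addition of `C[C:3](=[O:4])O` to `C/[CH:6]=[CH:2]/O`, which gives the oxetane `C[C@@H]1[C@@H](O)O[C@@]1(C)O`, how high is the barrier, how long are the two new bonds at the transition state, and where on the path does that transition state lie?

The forecaster could see the drawn structures, the list of bonds that change, the method and the medium. It could see no energy, no length and no charge from the calculation. The drawings say this much. C3 and O4 are the carbonyl carbon and the carbonyl oxygen of the acid. C2 and C6 are the two alkene carbons of the enol; C2 bears the hydroxyl group and C6 the methyl group. C3-C6 forms and O4-C2 forms, so a ring closes. The product ring has four members. C2-C6 drops to a single bond, and C3-O4 drops to a single bond.

The forecaster reasoned that a thermal four-centre addition of this kind lacks a good orbital pathway, so the barrier should be high even with the help of the polar groups. It reasoned that the hydroxyl group on C2 pushes electron density toward C6, and that C6 would therefore be the nucleophilic end. The forecaster pictured C3 as the electrophilic end. O4 was expected to take up negative charge and then swing round onto C2. From this the forecaster inferred that C3-C6 should be the shorter contact at the transition state, and that O4-C2 should still be noticeably longer. The forecaster judged that a product of this kind would release little energy, so the transition state should sit midway along the path.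

Now to the names used for the two molecules: partner A is `C/[CH:6]=[CH:2]/O`, which bears C2 and C6, and partner B is `C[C:3](=[O:4])O`, which bears C3 and O4. The reacting atoms form a ring of four atoms at the saddle point, which is marked by a single imaginary frequency of 874i cm-1. Geometry comes first. The optimised structure has C3-C6 measuring 1.90 Å at the transition state. The forecast of 2.05 Å for C3-C6 came out 0.15 Å too long, which counts as a hit. The other closing contact appears as O4-C2 measuring 2.07 Å. For this carbon-oxygen distance, the forecast of 2.35 Å for O4-C2 came out 0.28 Å too long.

A convention is needed for what comes next: the charges are IAO charges and the bond orders are of Wiberg's kind, in the IAO basis. On that footing C3-C6 has covered 54% of the way to its product bond order at the transition state, and O4-C2 has covered 26% of the way to its product bond order. In the calculation the two forming bonds have made 40% of their change in bond order on average. As to the place on the path, the blind forecast that the transition state would be central does not hold: the transition state is early.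

The energy remains, and it needs a convention too: barriers are counted from the complex of the two partners; unless something else is named they are given in electronic energy, in the gas phase, at B3LYP-D3(BJ)/def2-SVP. The climb to the saddle point comes out as a barrier in electronic energy above the complex of the two partners at B3LYP-D3(BJ)/def2-SVP in the gas phase that comes to 63.7 kcal/mol. The blind forecast of 40.0 kcal/mol for the barrier in electronic energy above the complex of the two partners at B3LYP-D3(BJ)/def2-SVP in the gas phase came out 23.7 kcal/mol too low.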